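How high is the barrier for this ring? I turn to the drawing.

`C(C)S(=O)([NH:8][C@@H:3]1[C@H:6]([CH2:1]O[C@H]2CC[C@H](C(C)C)CC2)[N:4]([CH2:5][CH2:2][CH2:7]1)C(C)=O)=O`

I follow the ring: C3-C6, C6-N4, N4-C5, C5-C2, C2-C7, and C7 back to C3. The step is a piperidine ring moving out of its chair. N4 carries an acetyl group, C3 carries N8 with its ethylsulfonyl group, and C6 carries C1, which leads through an ether oxygen to a cyclohexane ring with an isopropyl group. OrbMol v2 (a neural network potential) yielded structures and energies. The chair is the one in which N8 on C3 is equatorial and C1 on C6 is axial. Whether this chair is the lower of the two was not computed. From the chair the ring goes over to a twist-boat.

The forecaster began from the parent carbocycle, where leaving a chair costs a fair climb to the crest and the twist-boat lies part of the way up. Here the amide nitrogen N4 already flattened a corner of the ring, which gave it a head start and a torsion fewer to strain, and that was taken to trim both figures a little. C1 was judged to sit axial to avoid the acetyl group in the amide plane, and the forecaster reasoned that a twist-boat could keep it pseudo-axial, with no large extra toll along the path. The equatorial N8 was placed gauche to C1, its hydrogen able to reach the ether oxygen or, the forecaster mistakenly supposed, the acetyl oxygen (which is too far away in this chair), and the twist was thought to stretch that contact at some cost, partly repaid by side-chain relaxation. The cyclohexyl ether and the ethyl group were dismissed as remote followers. The forecaster settled on a barrier near the parent's and a twist-boat a little under the parent's penalty.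

Now I open the calculation. The potential stands in for ωB97M-V with def2-TZVPD. I take the energies in turn. Gas-phase electronic energy is meant, measured from the first minimum, except where stated. The ring faces a 7.1 kcal/mol barrier in electronic energy. A single starting conformer stands behind the barrier. I also note a barrier of 7.1 kcal/mol in free energy at 298 K, low modes treated after Grimme. For the barrier in electronic energy the forecast stood at 10.0 kcal/mol, 2.9 kcal/mol too high. The ring's puckering amplitude goes from 0.56 Å in the chair to 0.56 Å at the top and to 0.73 Å in the twist-boat. The angle sum at N4 goes from about 355° in the chair to 360° at the top and to about 360° in the twist-boat. The second minimum sits 3.4 kcal/mol above the first in electronic energy. In free energy at 298 K the end lies at 3.3 kcal/mol against the start. I read a barrier of 3.7 kcal/mol in electronic energy for the way back. The guess of 4.5 kcal/mol for the end minus the start in electronic energy turned out 1.1 kcal/mol too high. Other ways out of this chair, and the other chair, were not computed.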